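What the drawing gives first: the formyl member is `C[N:9]=[N+:2]=[N-:1].C[C:5](C=O)=[CH2:8]>>C[N:9]1[N:2]=[N:1][C@:5](C)(C=O)[CH2:8]1`, and the acetyl member is `C[N:9]=[N+:2]=[N-:1].CC(=O)[C:5](C)=[CH2:8]>>CC(=O)[C@@:5]1(C)[N:1]=[N:2][N:9](C)[CH2:8]1`. The azide `C[N:9]=[N+:2]=[N-:1]` carries a methyl group on N9, with N2 in the middle and N1 at the end of the chain. The alkene partner has a bare methylene end, C8, and its other end, C5, bears a methyl group and a carbonyl group. Two bonds form, N9-C8 and N1-C5, and the product holds a five-membered ring.

The one change sits in the carbonyl group on C5, an atom that gains a bond. The carbonyl carbon carries a hydrogen in the formyl member and a methyl group in the acetyl member.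

The forecaster reasoned that the formyl group should pull harder on the alkene than the acetyl group. It argued that the extra methyl group would donate weakly into the carbonyl and blunt that pull. In the s-cis arrangement the acetyl methyl group would sit near the approaching azide and destabilise the transition state. The small aldehyde hydrogen should let the ring close with the carbonyl still conjugated to the alkene. The forecaster concluded that both effects would give the formyl member the lower barrier, and it guessed a size for the gap.

Unless something else is named, barriers are counted from the separated molecules and given in electronic energy, in the gas phase, at ωB97M-V/def2-TZVP//B3LYP-D3(BJ)/def2-SVP. On the order of the two members: the blind forecast that the formyl member would have the lower barrier does not hold: the barrier in electronic energy above the separated molecules at ωB97M-V/def2-TZVP//B3LYP-D3(BJ)/def2-SVP in the gas phase for the formyl member, 18.2 kcal/mol, is higher than that for the acetyl member, 16.4 kcal/mol. The blind forecast of 1.5 kcal/mol for the gap by which the formyl member would lie below the other, both barriers taken in electronic energy above the separated molecules at ωB97M-V/def2-TZVP//B3LYP-D3(BJ)/def2-SVP in the gas phase, came out 3.3 kcal/mol too large. From one member to the other, the barrier in electronic energy above the separated molecules at ωB97M-V/def2-TZVP//B3LYP-D3(BJ)/def2-SVP in the gas phase of the acetyl member lies 1.8 kcal/mol below that of the formyl member.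

Now the transition states. At each one the reacting atoms form a ring of five atoms, and the carbonyl group on C5 is s-cis. The group stands on C5. The bonds to ask about are N1-C5, then N9-C8, along with the charges on their atoms. Charges are IAO charges and bond orders are Wiberg bond orders in the IAO basis, at B3LYP-D3(BJ)/def2-SVP. Across those quantities, the two members are about the same in the mean share of their change in bond order that the two forming bonds have made, the charge on N9, the charge on N1, the charge on C8, the charge on C5 and the synchronicity, all at the transition state. The transition state is early in both members.

Where does the step end? The reaction energy in electronic energy between the separate, relaxed molecules of the two sides at ωB97M-V/def2-TZVP//B3LYP-D3(BJ)/def2-SVP in the gas phase for the acetyl member, -30.7 kcal/mol, is lower than that for the formyl member, -27.7 kcal/mol.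

Last pair of barriers: the barrier in electronic energy above the separated molecules at B3LYP-D3(BJ)/def2-SVP in the gas phase for the acetyl member, 10.6 kcal/mol, is lower than that for the formyl member, 12.2 kcal/mol.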